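Student: How high is the barrier when these two molecules close a ring, and what does the transition state look like?

Tutor: Let us begin with what a forecaster had in hand. It saw the two drawn structures, the list of bonds that change, and the kind of calculation that was asked for. It saw no energy, no length and no bond order. The whole reaction is `FC(F)(F)[C:5]([CH:9]=[CH2:4])=[CH2:1].CN(C)C(=O)[CH:6]=[CH2:2]>>CN(C)C(=O)[C@H:6]1[CH2:4][CH:9]=[C:5](C(F)(F)F)[CH2:1][CH2:2]1`. To fix the names, partner A is `[CH2:4]=[CH:9][C:5](=[CH2:1])C(F)(F)F`, which bears C1, C4, C5 and C9, and partner B is `[CH2:2]=[CH:6]C(=O)N(C)C`, which bears C2 and C6. In the drawing, the trifluoromethyl group stands on C5, and the dimethylamide group hangs on C6 through its carbonyl carbon. C4-C6 forms and C1-C2 forms, so a six-membered ring closes. In the same step C9-C5 rises to a double bond, while C4-C9, C5-C1 and C6-C2 each drop to a single bond.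

From these structures the forecaster reasoned that electrons would flow from the four-carbon partner toward the alkene that carries the amide. It thought the trifluoromethyl group would pull density away and make that partner a weaker giver of electrons. It reasoned further that the dimethylamide would be a mild helper, since the nitrogen lone pair should feed the carbonyl and blunt its pull. The forecaster concluded that both effects should push the barrier up. For the geometry, the forecaster expected C2 to be the carbon where the attack lands, so that C1-C2 should be the shorter of the two new bonds and C4-C6 the longer. As for the place on the path, it guessed a transition state that would be central.

Now to the computed geometry, where the reacting atoms form a ring of six atoms in an exo arrangement, with the amide carbonyl group s-cis to the C6-C2 double bond. The optimised saddle point has C4-C6 at 2.47 Å at the transition state. For this contact, the forecast of 2.42 Å for C4-C6 is 0.05 Å shorter than the calculated value and counts as a hit. The other new bond appears as C1-C2 at 2.08 Å. The forecast of 2.20 Å for C1-C2 is 0.12 Å longer than the calculated value and counts as a hit.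

How far have the two bonds come at that point? A word on terms: by bond order is meant the Wiberg bond order in the IAO basis, by charge the IAO charge, at B3LYP-D3(BJ)/def2-SVP. In the calculation, C4-C6 has covered 27% of the way to its product bond order at the transition state, and C1-C2 has covered 43% of the way to its product bond order. Over the pair, on average the two forming bonds stand at 35% of their change in bond order. Concerning the position along the path, the blind forecast that the transition state would be central does not hold: the transition state is early.

What remains is the energy, and here a convention is needed: the level is ωB97M-V/def2-TZVP//B3LYP-D3(BJ)/def2-SVP in the gas phase and the energies are given in electronic energy, unless something else is named; a barrier is counted from the separated molecules. The ring closure releases energy, with a reaction energy in electronic energy between the separate, relaxed molecules of the two sides at ωB97M-V/def2-TZVP//B3LYP-D3(BJ)/def2-SVP in the gas phase that comes to -51.5 kcal/mol. The geometry method itself yields a barrier in electronic energy above the separated molecules at B3LYP-D3(BJ)/def2-SVP in the gas phase that comes to 6.7 kcal/mol. The single-point refinement arrives at a barrier in electronic energy above the separated molecules at ωB97M-V/def2-TZVP//B3LYP-D3(BJ)/def2-SVP in the gas phase that comes to 13.6 kcal/mol. On the height of the climb, the blind forecast of 21.5 kcal/mol for the barrier in electronic energy above the separated molecules at ωB97M-V/def2-TZVP//B3LYP-D3(BJ)/def2-SVP in the gas phase lies 7.9 kcal/mol over the calculated value.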